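Four bonds change in `[H]/N=[CH:3]\[CH:6](C)C.N[OH:5]>>C[CH2:6]C.[H]/N=[CH:3]\[O:5]N`: C6-H5 forms, C3-O5 forms, O5-H5 breaks and C6-C3 breaks. The class of this step gathers steps that start from two molecules, drawn from a public data set and recomputed at one level, in each of which, as here, a carbon-hydrogen bond forms, a carbon-oxygen bond forms, a carbon-carbon bond breaks and a hydrogen-oxygen bond breaks. For the class it counts which bonds change and which of them share an atom, nothing else in the molecules; no member has more than 10 non-hydrogen atoms.

What are the two molecules? The first, `[H]/N=[CH:3]\[CH:6](C)C`, is an imine. Its C3 carries one hydrogen, a double bond to a nitrogen that bears its own hydrogen, and a single bond to C6. C6 is the central carbon of an isopropyl group: it carries one hydrogen and two methyl groups. The second, `N[OH:5]`, is hydroxylamine, in which O5 is bonded to an amino nitrogen and to H5.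

Which new partner does each atom take? H5 leaves the oxygen for the isopropyl carbon, and the imine carbon leaves the isopropyl carbon for the oxygen.

How are the reacting atoms joined at the saddle point? C3, O5, H5 and C6 form a ring of four atoms there.

What is new in the products? One product is propane, `C[CH2:6]C`, in which C6 now bears two hydrogens and two methyl groups. The other is `[H]/N=[CH:3]\[O:5]N`, in which C3 now bears O5 in place of C6, and O5 links C3 to the amino nitrogen and carries no hydrogen.

The two barriers are taken from the separated molecules; one level serves throughout, B3LYP-D3(BJ)/def2-SVP, for geometries and harmonic frequencies too; free energies are for ideal gases at 1 atm each, 298.15 K; in this class two molecules meet at the saddle point. The Gibbs free energy of activation is the electronic barrier plus the changes in zero-point energy and thermal enthalpy, plus the entropy term, which is minus the temperature times the change in entropy. This step has an electronic barrier of 72.5 kcal/mol; in free energy it stands at 79.9 kcal/mol: a correction of +7.4 kcal/mol. The entropy term alone comes to +11.3 kcal/mol: at the saddle point two molecules move as one unit, and free motion has turned into vibration. Counted over 66 of the class's steps, the correction has a median of +7.8 kcal/mol; the middle four fifths reach from +6.5 kcal/mol to +9.8 kcal/mol; the step told here lies inside that range. The rule to carry over: electronic barrier plus 7.8 kcal/mol gives the barrier in free energy, within 2.0 kcal/mol for at least four in five counted steps. Applied here the rule yields 80.3 kcal/mol, the calculation 79.9 kcal/mol; that leaves 0.4 kcal/mol, which is inside the margin. This step's electronic barrier is better taken from ωB97M-V/def2-TZVP, which on the same geometries gives 82.1 kcal/mol.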